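The question is which bonds change between the named atoms in `CC(C)[C@H:8]1[CH:1]=[CH:4][CH2:10][CH:6]=[CH:3]1>>CC(C)[c:8]1[cH:1][cH:4][cH:10][cH:6][cH:3]1.[H][H]`, and what each reacting atom bears at the end of the step.

The isopropyl group sits on C8, and H8 sits on the same carbon. C10 carries H10 and one further hydrogen, with no other group. As drawn, from left to right, this step is a loss of dihydrogen from a cyclohexa-1,4-diene to an arene.

The reactant holds only carbon and hydrogen and carries no formal charge, and the same is true of both products. Its ring has six carbon atoms and two drawn double bonds, C1-C4 and C6-C3. C8 is bonded to C1 and C3, and C10 is bonded to C4 and C6. Each of C1, C3, C4 and C6 bears one hydrogen and no other substituent. C8 and C10 are the two saturated ring atoms, each with four single bonds, and two ring atoms lie between them along either side of the ring: C1 and C4 on one side, C3 and C6 on the other. None of the bonds of the isopropyl group changes as drawn.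

Two bonds break: C8-H8 and C10-H10. One bond forms: H8-H10, joining the two hydrogens that came from C8 and C10 into the second product, dihydrogen, `[H][H]`. In the same step the ring bonds change order. C8-C1, C8-C3, C4-C10 and C10-C6 are drawn single in the reactant, and each gains double-bond character. C1-C4 and C6-C3 are drawn double in the reactant, and each gives up double-bond character. What is new in the product `CC(C)[c:8]1[cH:1][cH:4][cH:10][cH:6][cH:3]1` is the arene ring, in which C8 bears the isopropyl group and no hydrogen, and C10 bears one hydrogen.

Counted from the reactant at its lowest located minimum; in this class one molecule passes through the saddle point; all at B3LYP-D3(BJ)/def2-SVP, geometries and harmonic frequencies too, as an ideal gas at 298.15 K and 1 atm. A Gibbs free energy of activation adds to the electronic barrier the changes in zero-point energy, thermal enthalpy and, times minus the temperature, entropy. A correction of -4.2 kcal/mol leads from 45.3 kcal/mol in electronic energy to 41.1 kcal/mol in free energy. Over 74 counted reactions of the class: a median of -4.0 kcal/mol, -4.3 kcal/mol to -3.5 kcal/mol for four in five; here it lies inside that range. Taking 4.0 kcal/mol off the electronic barrier of each of these reactions gave the one in free energy to within 0.5 kcal/mol in at least four cases in five: the margin to keep. Here: 41.3 kcal/mol with the median correction, 41.1 kcal/mol by the calculation: 0.2 kcal/mol apart, inside the margin.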